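The 4-nitrophenyl member: `C/[CH:6]=[CH:7]/[CH-:2][N+:4]#[C:9]c1ccc([N+](=O)[O-])cc1>>C[C@@H:6]1[CH:7]=[CH:2][N:4]=[C:9]1c1ccc([N+](=O)[O-])cc1`. The trifluoromethyl member: `C/[CH:6]=[CH:7]/[CH-:2][N+:4]#[C:9]C(F)(F)F>>C[C@H:6]1[CH:7]=[CH:2][N:4]=[C:9]1C(F)(F)F`.

The two reactions shown share their class: either one, taken from left to right as drawn, is a 1,5-electrocyclisation of a C-vinyl nitrile ylide.

The single change between the two structures is the group on C9: a 4-nitrophenyl group in the 4-nitrophenyl member, a trifluoromethyl group in the trifluoromethyl member. As drawn, the two members share the same labelled atoms and the same bond changes.

The left-hand side is an open chain. A methyl group stands on C6, C6 is double-bonded to C7, and C7 is singly bonded to C2. C2 carries a formal negative charge and is bonded to N4, which carries a formal positive charge and is triple-bonded to C9.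

The right-hand side is a five-membered ring with one nitrogen in it. It has one bond that the left-hand side lacks: C9-C6, a new bond that closes the ring. No bond breaks as drawn. C7-C6 drops to a single bond, and C2-C7 rises to a double bond. C9-N4 is drawn triple on the left and double on the right. The formal charges on C2 and N4 are gone.

The changed group stands directly on C9 on both sides, so it sits on an atom whose bonds change. In the 4-nitrophenyl member a benzene ring carbon is what touches C9, and the nitro group stands further off, para on that ring. In the trifluoromethyl member the carbon bearing the three fluorines touches C9.

The same structures, optimised at B3LYP-D3(BJ)/def2-SVP, are used for both kinds of energy, and the harmonic frequencies come from that level; only the kind of energy changes; level and medium stay B3LYP-D3(BJ)/def2-SVP and the gas phase; both reaction energies are defined alike: the difference between the reactant and the product, each at its lowest located minimum, with the left-hand side subtracted; which member has the lower, that is the more negative, reaction energy is said only for differences above 1.0 kcal/mol; the conditions behind a free energy are an ideal gas at 1 atm for each molecule, and 298.15 K.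

In electronic energy the reaction energy of the 4-nitrophenyl member is -39.5 kcal/mol and that of the trifluoromethyl member -39.5 kcal/mol: to the tenth the two values agree, too close to call.

The 4-nitrophenyl member's reaction energy in free energy amounts to -33.8 kcal/mol, the trifluoromethyl member's to -35.5 kcal/mol, so that the trifluoromethyl member lies 1.7 kcal/mol lower.

Run the trifluoromethyl member's reaction forwards and the 4-nitrophenyl member's backwards, on paper: the energy of that exchange is the trifluoromethyl member's reaction energy less the 4-nitrophenyl member's.

Between electronic energy and free energy the shifts in reaction energy are +5.7 kcal/mol for the 4-nitrophenyl member, +4.0 kcal/mol for the trifluoromethyl member; the difference was 0.0 kcal/mol and becomes -1.7 kcal/mol: a change of 1.7 kcal/mol.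

From 108 reactions of this class 121 pairs were formed and counted: one reaction energy shifts by 3.9 kcal/mol and a pair's difference by 0.7 kcal/mol (median sizes); in eight pairs out of ten the difference changes by 1.1 kcal/mol at most; ranking is possible in electronic energy for 82 pairs: in free energy the ranking comes out the same in 79, opposite in none, too close to call in 3; the pairs counted for the class include this pair.

Looking ahead to the next pair of this class, the difference in free energy can be put equal to the one in electronic energy, a rule that is off by 1.1 kcal/mol or less eight times out of ten; of the 82 ranked pairs the ranking survives in 79; a difference changes by 0.7 kcal/mol in the median, a reaction energy on its own shifts by 3.9 kcal/mol: at least twice as much; the 1.1 kcal/mol reflects how the differences scatter, not how accurate the harmonic treatment is.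

Held against that rule, this pair's difference changes by 1.7 kcal/mol, outside the rule's 1.1 kcal/mol; and a ranking is possible in free energy (the trifluoromethyl member lower) but not in electronic energy.

How often such an estimate holds was counted on some computed cases of the class; for further cases it may hold less often.

With the geometries unchanged, a better level, ωB97M-V/def2-TZVP, gives electronic reaction energies of -50.2 kcal/mol for the 4-nitrophenyl member and -47.2 kcal/mol for the trifluoromethyl member. By those values the 4-nitrophenyl member has the lower reaction energy. In free energy, by the same corrections as above, they become -44.5 kcal/mol for the 4-nitrophenyl member and -43.2 kcal/mol for the trifluoromethyl member, so there the 4-nitrophenyl member has the lower reaction energy, the reverse of the order found above.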